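Notes to self on one cycloaddition, forecast first and calculation second. The forecaster saw only the drawn structures, the list of bonds that change, the level and the medium; it saw no energy, no length and no bond order. The whole step is `COC(=O)[N-:5][N+:7](C)=[CH2:3].CO[CH:2]=[CH2:6]>>COC(=O)[N:5]1[N:7](C)[CH2:3][C@H:2](OC)[CH2:6]1`. For naming, partner A is `[CH2:3]=[N+:7](C)[N-:5]C(=O)OC`, which bears C3, N5 and N7, and partner B is `[CH2:6]=[CH:2]OC`, which bears C2 and C6. As drawn, N5 bears a formal negative charge and the ester group, N7 bears a formal positive charge and a methyl group, and C3 is the methylene end. In the other molecule C2 bears the methoxy group and C6 is the unsubstituted end. C3-C2 forms and N5-C6 forms, so a ring closes; the product as drawn is a five-membered ring with two adjacent nitrogen atoms.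

Now the reasoning from the structures alone. The forecaster pictured both new bonds being made in a single step. It reasoned that the leading orbital interaction would run from the filled orbital of the alkene to the empty orbital of the dipole. It thought that this interaction would pair C6 with C3, whereas the bonds given pair C3 with C2. The forecaster concluded that neither new bond should get a strong head start. It expected C3-C2 to be the slightly shorter of the two, since it thought C3 the strongest electrophile and expected C2 to carry developing positive character best next to its oxygen. Both lengths were expected to be typical of a cycloaddition whose bond making still lies largely ahead. On position, the forecaster argued that the transition state should be central, since it judged both partners polarized and the reaction exothermic. On the barrier, the forecaster reasoned that the ester group would stabilise the starting dipole and so make its delocalisation costly to disturb. It thought the enol ether would be only a weak donor, and it expected contact between the methoxy group and the methyl group on N7 to add to the cost.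

On to the computed saddle point, which has the exo shape and a single imaginary frequency of 409i cm-1. Geometry comes before anything else. The optimised structure has a C3-C2 distance of 2.19 Å at the transition state. The forecast of 2.20 Å for C3-C2 was 0.01 Å too long, which counts as a hit. The second contact shows an N5-C6 distance of 2.18 Å. For that nitrogen-carbon contact, the forecast of 2.30 Å for N5-C6 was 0.12 Å too long, which counts as a hit. For reference, the ring at the far end has a C3-C2 distance of 1.54 Å at the product end of the path and an N5-C6 distance of 1.46 Å.

How far have the bonds come at the saddle point? A convention to write down once: bond orders are Wiberg bond orders in the IAO basis and charges are IAO charges, at B3LYP-D3(BJ)/def2-SVP. In these terms C3-C2 has covered 38% of the way to its product bond order at the transition state, and N5-C6 has covered 33% of the way to its product bond order. Averaged, the two forming bonds have made 36% of their change in bond order on average. The old double bonds are at a bond order of 1.35 for C3-N7 and a bond order of 1.48 for C2-C6. The analysis also reports a synchronicity of 0.93 at the transition state, and along the path the bonds change in one stage. Where the saddle point sits on the path: the blind forecast that the transition state would be central does not hold: this is an early transition state.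

Energies close the notes. The convention: the level is ωB97M-V/def2-TZVP//B3LYP-D3(BJ)/def2-SVP in the gas phase and the energies are given in electronic energy, unless something else is named; a barrier is counted from the complex of the two partners. The ring closure comes with a reaction energy in electronic energy between the minima at the two ends of the path at ωB97M-V/def2-TZVP//B3LYP-D3(BJ)/def2-SVP in the gas phase that comes to -39.7 kcal/mol. Splitting the saddle point into its two fragments, the electronic distortion energy of partner A at B3LYP-D3(BJ)/def2-SVP in the gas phase, 13.4 kcal/mol, is larger than that of partner B, 8.2 kcal/mol. Set against that is an electronic interaction energy of -14.7 kcal/mol between the two distorted partners at the transition state at B3LYP-D3(BJ)/def2-SVP in the gas phase. Across the functionals, with the saddle point and the minima on both sides kept as optimised at B3LYP-D3(BJ)/def2-SVP, the barrier in electronic energy above the complex of the two partners in the gas phase comes to 15.8 kcal/mol at B3LYP-D3(BJ)/def2-SVP, 16.9 kcal/mol at M06-2X/6-31G(d), 15.2 kcal/mol at PBE0-D3(BJ)/def2-TZVP, 17.7 kcal/mol at ωB97X-D/def2-SVP and 19.0 kcal/mol at ωB97M-V/def2-TZVP. The blind forecast of 14.0 kcal/mol for the barrier in electronic energy above the complex of the two partners at ωB97M-V/def2-TZVP//B3LYP-D3(BJ)/def2-SVP in the gas phase was 5.0 kcal/mol too low.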